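From the structures alone, the first thought would be of the groups on the reacting atoms, which should shape how the new bonds form. The step as drawn is `COC(=O)[C:4]#[N+:3][N-:2]C.c1coc(C[C:9]#[CH:1])n1>>COC(=O)[c:4]1[n:3][n:2](C)[c:9](Cc2ncco2)[cH:1]1`. As drawn, from left to right, this step is a 1,3-dipolar cycloaddition of a nitrile imine to an alkyne. Partner A is `C[N-:2][N+:3]#[C:4]C(=O)OC`, which bears N2, N3 and C4, and partner B is `[CH:1]#[C:9]Cc1ncco1`, which bears C1 and C9.

The drawing gives the starting facts. A triple bond joins C4 to N3, N3 bears the formal positive charge and N2 the formal negative one. C4 carries the ester group and N2 the methyl group. C1 is the terminal alkyne carbon with its hydrogen, and C9 bears the methylene link to the oxazole ring. The bonds C4-C1 and N2-C9 form, and a ring of five atoms closes, running through C4, N3, N2, C9 and C1. The ester group stays on C4 and the methyl group stays on N2.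

The forecaster reasoned that the ester group should make C4 the electrophilic end of the dipole and send it toward the terminal carbon C1. N2 would be the nucleophilic end, but it would have to approach the internal carbon C9 with its oxazolylmethyl group. Both effects should point the same way, so the forecaster expected a C4-C1 distance clearly shorter than the N2-C9 distance at the saddle point. The forecaster assumed a strongly exergonic step toward the ring product, and it concluded that the transition state should look like the separated reactants. The dipole and the alkyne should be only slightly bent at that point. The forecaster judged the position early. The forecaster reasoned that the free-energy cost of bringing two molecules together should add to the electronic barrier of an unactivated alkyne.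

The geometry comes next. The optimised saddle point has C4-C1 measuring 2.27 Å at the transition state. The forecast of 2.20 Å for C4-C1 turned out 0.07 Å too short, which counts as a hit. The second forming bond is N2-C9, and the calculation has N2-C9 measuring 2.56 Å. The forecast of 2.50 Å for N2-C9 turned out 0.06 Å too short, which counts as a hit. Ring closure leaves C4-C1 measuring 1.42 Å at the product end of the path and N2-C9 measuring 1.37 Å.

A second view of the same structure comes from its electrons: the bond orders are of Wiberg's kind, in the IAO basis and the charges are IAO charges, at B3LYP-D3(BJ)/def2-SVP. The saddle point shows C4-C1 with a bond order of 0.23 at the transition state and N2-C9 with a bond order of 0.14. Within the dipole and the alkyne, the same structure shows N3-N2 with a bond order of 1.55, C4-N3 with a bond order of 1.97 and C1-C9 with a bond order of 2.66. How far have the new bonds come? C4-C1 has covered 17% of the way to its product bond order, and N2-C9 has covered 11% of the way to its product bond order. The two forming bonds have made 14% of their change in bond order on average. The blind forecast that the transition state would be early holds: the saddle point is early. On the course of the step, the path has a single stage, and along the path C4-C1 changes before N2-C9.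

The frontier orbitals of the two molecules come next: the gap from the HOMO of partner B to the LUMO of partner A at B3LYP-D3(BJ)/def2-SVP, 5.7 eV, is smaller than the gap from the HOMO of partner A to the LUMO of partner B at B3LYP-D3(BJ)/def2-SVP, 6.2 eV. Energies need a convention: unless something else is named, barriers are counted from the separated molecules and given in free energy (harmonic, 1 atm), in the gas phase, at ωB97M-V/def2-TZVP//B3LYP-D3(BJ)/def2-SVP. Reaching the saddle point costs each molecule a change of shape, and the electronic distortion energy of partner A at B3LYP-D3(BJ)/def2-SVP in the gas phase, 10.8 kcal/mol, is larger than that of partner B, 3.7 kcal/mol. Against that cost stands an electronic interaction energy of -14.8 kcal/mol between the two distorted partners at the transition state at B3LYP-D3(BJ)/def2-SVP in the gas phase. From end to end, the step has a reaction energy that comes to -97.2 kcal/mol between the separate, relaxed molecules of the two sides, in free energy (harmonic, 1 atm) at ωB97M-V/def2-TZVP//B3LYP-D3(BJ)/def2-SVP in the gas phase. For the climb itself, on the geometries optimised at B3LYP-D3(BJ)/def2-SVP, the saddle point's and those of the minima on both sides, the barrier in free energy (harmonic, 1 atm) above the separated molecules in the gas phase comes to 14.0 kcal/mol at B3LYP-D3(BJ)/def2-SVP, 18.5 kcal/mol at B3LYP-D3(BJ)/def2-TZVP, 14.1 kcal/mol at PBE0-D3(BJ)/def2-SVP, 21.9 kcal/mol at ωB97X-D/def2-TZVP and 20.0 kcal/mol at ωB97M-V/def2-TZVP. The blind forecast of 23.0 kcal/mol for the barrier in free energy (harmonic, 1 atm) above the separated molecules at ωB97M-V/def2-TZVP//B3LYP-D3(BJ)/def2-SVP in the gas phase turned out 3.0 kcal/mol too high.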